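The forecaster had before it the drawn structures, the list of bonds that change, and the method that was to be applied; it had no geometry, no energy and no bond order from the calculation. The reactant is `C=[C:2]([C:7](N)=O)/[C:9](O)=[CH:8]\[NH2:4]`, and the products are `N[CH:7]=O` and `[H]/[N:4]=[CH:8]/[C:9](O)=[C:2]=C`. Read off these drawings, H4 starts on N4 and ends on the amide carbon C7. The bond C7-H4 forms, N4-H4 breaks, and C7-C2 breaks, which sets the amide fragment free as a molecule of its own. In the other fragment N4-C8 rises to a double bond, C9-C8 drops to a single bond, and C9-C2 rises to a double bond, so C2 carries two cumulated double bonds in the product. The reacting atoms H4, N4, C8, C9, C2 and C7 form a ring of six atoms at the transition state.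

The forecaster reasoned that the amino and hydroxy groups should make it easy to push electron density from N4 toward C2. It thought that C7 would accept the hydrogen readily, because the departing fragment would be stabilised by its own nitrogen and oxygen. Against this, the forecaster argued that the cumulated product and the breaking of a carbon-carbon single bond next to a carbonyl group would be costly. It expected a barrier of the kind usual for thermal fragmentations through such a ring, above that of an ordinary hydrogen shift. For the geometry, the forecaster pictured a carbon-carbon bond stretched beyond a normal single bond, and it expected the new carbon-hydrogen bond to be still long. The forecaster assumed that both bond changes would be about equally advanced, so it expected a transition state in the middle of the path.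

The geometry comes first. For the new bond to hydrogen, the optimised saddle point has C7-H4 measuring 1.39 Å at the transition state, against C7-H4 measuring 1.12 Å at the product end of the path. The blind forecast of 1.45 Å for C7-H4 at the transition state was 0.06 Å too long, which counts as a hit. The bond that H4 leaves appears as N4-H4 measuring 1.02 Å at the reactant end of the path and then as N4-H4 measuring 1.29 Å at the transition state. The carbon-carbon bond to the amide group starts as C7-C2 measuring 1.52 Å at the reactant end of the path, and the saddle point shows C7-C2 measuring 2.27 Å at the transition state. On this distance, the forecast of 2.12 Å for C7-C2 was 0.15 Å too short, which counts as a hit.

How far each bond has come is a matter of bond orders, and here the charges are IAO charges and the bond orders are of Wiberg's kind, in the IAO basis, at B3LYP-D3(BJ)/def2-SVP. In these terms C7-H4 has covered 47% of the way to its product bond order at the transition state, and N4-H4 has covered 49% of the way to its product bond order. For the third bond, C7-C2 has covered 74% of the way to its product bond order. That puts the breaking of C7-C2 ahead of the forming of C7-H4, whereas the forecaster had assumed that the two would be about equally advanced. Across the set, the three forming and breaking bonds have made 57% of their change in bond order on average, and the calculation assigns a synchronicity of 0.84 at the transition state. The motion over the saddle point is characterised by a single imaginary frequency of 1546i cm-1; within that mode C7-H4 makes up 52% of the stretching of the three forming and breaking bonds in the imaginary mode, and C7-C2 makes up 0% of the stretching of the three forming and breaking bonds in the imaginary mode. As to where the saddle point lies along the path, the blind forecast that the transition state would be central holds: this is a central transition state.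

The energy remains. For what comes next, energies are given in electronic energy at ωB97M-V/def2-TZVP//B3LYP-D3(BJ)/def2-SVP in the gas phase, unless something else is named, and a barrier is counted from the minimum at the reactant end of the path. Between its two ends the step has a reaction energy of 32.2 kcal/mol in electronic energy between the minima at the two ends of the path at ωB97M-V/def2-TZVP//B3LYP-D3(BJ)/def2-SVP in the gas phase. The climb to the saddle point comes out as a 74.2 kcal/mol barrier in electronic energy above the minimum at the reactant end of the path at ωB97M-V/def2-TZVP//B3LYP-D3(BJ)/def2-SVP in the gas phase. The blind forecast of 42.0 kcal/mol for the barrier in electronic energy above the minimum at the reactant end of the path at ωB97M-V/def2-TZVP//B3LYP-D3(BJ)/def2-SVP in the gas phase was 32.2 kcal/mol too low.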